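What exactly changes between the two sides of this step, and what sits at the atoms involved? Take the drawing as it stands, with labels on the reacting atoms: `C[Si](C)(C)OC[CH2:7][N+:8]#[C-:9]>>C[Si](C)(C)OC[CH2:7][C:9]#[N:8]`. As drawn, from left to right, this step is a rearrangement of an isocyanide to a nitrile.

Start with the left side. The reactant is a trimethylsilyl ether: silicon carries three methyl groups and an oxygen, and that oxygen is bonded to a two-carbon chain. The chain ends in the methylene carbon C7, which bears two hydrogens and has a second methylene carbon, the one bonded to oxygen, as its carbon neighbour. C7 is bonded to N8, which has a formal positive charge. N8 is triply bonded to C9, the terminal atom, which has a formal negative charge. The product on the right is a nitrile. There C7 is bonded to C9, a triple bond joins C9 to the terminal N8, and neither atom has a formal charge. C7-C9 forms, and C7-N8 breaks.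

A reaction energy is the difference between the reactant and the product, each at its lowest located minimum; the comparison is of electronic energies in the gas phase; both levels are run on one set of geometries, from B3LYP-D3(BJ)/def2-SVP. This step's reaction energy reads -20.3 kcal/mol at B3LYP-D3(BJ)/def2-SVP and -21.4 kcal/mol at B3LYP-D3(BJ)/def2-TZVP; that is a shift of -1.1 kcal/mol. For this class (192 counted steps), the median shift is -1.6 kcal/mol and eight of ten fall between -1.7 kcal/mol and -1.3 kcal/mol; this step, one of those counted, lies over that span. On a further step of the class, take 1.6 kcal/mol off its reaction energy at B3LYP-D3(BJ)/def2-SVP to estimate the one at B3LYP-D3(BJ)/def2-TZVP, with a margin of 0.3 kcal/mol, that span's farthest reach from its median; the margin tells how well the one level can stand in for the other in this class, not how accurate either is. Worked on this step, -20.3 kcal/mol less 1.6 kcal/mol makes -21.9 kcal/mol, against -21.4 kcal/mol at B3LYP-D3(BJ)/def2-TZVP, 0.5 kcal/mol away, outside the margin.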